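`CS(=O)(=O)[N:5]=[N+:9]=[N-:7].C[C:3]#[C:4]CO`

Start with what sits on the reacting atoms. In the azide, N5 carries the methanesulfonyl group, N9 stands in the middle of the nitrogen chain, and N7 is the free end, with no group on it. In the alkyne, C3 carries a methyl group and C4 carries a hydroxymethyl group, so the two ends of the triple bond differ. Drawn out, the step is `CS(=O)(=O)[N:5]=[N+:9]=[N-:7].C[C:3]#[C:4]CO>>CS(=O)(=O)[n:5]1[n:9][n:7][c:4](CO)[c:3]1C`. The step drawn here, read from left to right, is a 1,3-dipolar cycloaddition of an azide to an alkyne. Two bonds form, N5-C3 and N7-C4. In the product, N5 with its sulfonyl group stands next to C3 with its methyl group, and N7 stands next to C4 with its hydroxymethyl group.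

The saddle point and the minima on both sides of it were optimised at B3LYP-D3(BJ)/def2-SVP, and every other level here is a single point on those geometries. At the saddle point, the reacting atoms N5, N9, N7, C4 and C3 form a ring of five atoms. What does each of the other levels do to the barrier of this step, and how high is that barrier at each level?

Unless something else is named, an energy here is an electronic energy at B3LYP-D3(BJ)/def2-SVP in the gas phase and a barrier is counted from the separated molecules. Take the levels one at a time. Set against B3LYP-D3(BJ)/def2-SVP, B3LYP/6-31G(d)//B3LYP-D3(BJ)/def2-SVP raises the barrier, counted from the separated molecules, by 5.8 kcal/mol; both barriers are in electronic energy in the gas phase. Next comes the dispersion term. At B3LYP-D3(BJ)/def2-SVP, in electronic energy, the D3(BJ) dispersion term lowers the barrier, counted from the separated molecules, by 6.9 kcal/mol. The three remaining levels share one functional, in three basis sets. Set against B3LYP-D3(BJ)/def2-SVP, M06-2X/6-311+G(d,p)//B3LYP-D3(BJ)/def2-SVP raises the barrier, counted from the separated molecules, by 6.3 kcal/mol; both barriers are in electronic energy in the gas phase. Set against B3LYP-D3(BJ)/def2-SVP, M06-2X/6-31G(d)//B3LYP-D3(BJ)/def2-SVP raises the barrier, counted from the separated molecules, by 4.7 kcal/mol; both barriers are in electronic energy in the gas phase. Set against B3LYP-D3(BJ)/def2-SVP, M06-2X/def2-TZVP//B3LYP-D3(BJ)/def2-SVP raises the barrier, counted from the separated molecules, by 10.1 kcal/mol; both barriers are in electronic energy in the gas phase.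

Now the heights themselves, with the geometry's own level at the head. One set of structures, the saddle point and the minima on both sides as optimised at B3LYP-D3(BJ)/def2-SVP, gives a barrier in electronic energy above the separated molecules in the gas phase of 11.3 kcal/mol at B3LYP-D3(BJ)/def2-SVP, 17.1 kcal/mol at B3LYP/6-31G(d), 18.2 kcal/mol at B3LYP/def2-SVP, 17.6 kcal/mol at M06-2X/6-311+G(d,p), 16.0 kcal/mol at M06-2X/6-31G(d) and 21.4 kcal/mol at M06-2X/def2-TZVP.

There remains the energy of the whole step, from the azide and the alkyne to the ring product, in the same order of levels. The starting figure is a reaction energy that comes to -69.4 kcal/mol in electronic energy between the separate, relaxed molecules of the two sides at B3LYP-D3(BJ)/def2-SVP in the gas phase. Next comes a reaction energy that comes to -61.1 kcal/mol in electronic energy between the separate, relaxed molecules of the two sides at B3LYP/6-31G(d)//B3LYP-D3(BJ)/def2-SVP in the gas phase. Then there is a reaction energy that comes to -61.2 kcal/mol in electronic energy between the separate, relaxed molecules of the two sides at B3LYP/def2-SVP//B3LYP-D3(BJ)/def2-SVP in the gas phase. The three remaining levels begin with a reaction energy that comes to -67.2 kcal/mol in electronic energy between the separate, relaxed molecules of the two sides at M06-2X/6-311+G(d,p)//B3LYP-D3(BJ)/def2-SVP in the gas phase. Beside it stands a reaction energy that comes to -72.3 kcal/mol in electronic energy between the separate, relaxed molecules of the two sides at M06-2X/6-31G(d)//B3LYP-D3(BJ)/def2-SVP in the gas phase. The set closes with a reaction energy that comes to -62.5 kcal/mol in electronic energy between the separate, relaxed molecules of the two sides at M06-2X/def2-TZVP//B3LYP-D3(BJ)/def2-SVP in the gas phase.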